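A: Start with the groups as drawn. `C[C:9](=O)[CH2:3]/[C:5](N)=[C:4](\C)N>>C[C:9](=O)[C@@:4](C)(N)[C:5](N)=[CH2:3]` On the left, C9 is the carbonyl carbon of an acetyl group and sits on the methylene carbon C3. C3 is joined to C5, which bears an amino group and a double bond to C4. C4 bears a methyl group and a second amino group.

B: And on the right?

A: The acetyl group stands on C4, whose four neighbours are now the methyl group, the amino group, C9 and C5. C3 has become a methylene end, doubly bonded to C5, and it keeps its two hydrogens. C4 is a stereocentre in the product as drawn. Both species are open chains and isomers of each other.

B: Which bonds have to change for that?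

A: C9-C4 forms and C3-C9 breaks. C3-C5 rises to a double bond, and C5-C4 drops to a single bond. The acetyl group passes from C3 to C4, across C5.

B: What shape does the saddle point take?

A: There the reacting atoms C3, C5, C4 and C9 form a ring of four atoms. The saddle point and the minima on both sides were optimised at B3LYP-D3(BJ)/def2-SVP. The levels M06-2X/def2-TZVP and ωB97M-V/def2-TZVP are single points on those structures.

B: Two questions, then. How high is this saddle point above the reactant minimum, and how far does that number differ from level to level?

A: Start with the convention. What follows is electronic energy at B3LYP-D3(BJ)/def2-SVP in the gas phase wherever nothing else is named, with each barrier counted from the minimum at the reactant end of the path.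

B: What happens on going to M06-2X/def2-TZVP?

A: In electronic energy in the gas phase, the change from B3LYP-D3(BJ)/def2-SVP to M06-2X/def2-TZVP//B3LYP-D3(BJ)/def2-SVP raises the barrier, counted from the minimum at the reactant end of the path, by 1.6 kcal/mol.

B: And on going to ωB97M-V/def2-TZVP?

A: In electronic energy in the gas phase, the change from B3LYP-D3(BJ)/def2-SVP to ωB97M-V/def2-TZVP//B3LYP-D3(BJ)/def2-SVP raises the barrier, counted from the minimum at the reactant end of the path, by 1.4 kcal/mol.

B: Those are shifts. What are the barriers themselves?

A: The barrier in electronic energy above the minimum at the reactant end of the path in the gas phase, always with the saddle point and the minima on both sides as optimised at B3LYP-D3(BJ)/def2-SVP, comes to 48.7 kcal/mol at B3LYP-D3(BJ)/def2-SVP, 50.3 kcal/mol at M06-2X/def2-TZVP and 50.1 kcal/mol at ωB97M-V/def2-TZVP.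

B: Now the two ends of the path. How do the minima of the reactant and the product stand against each other?

A: The calculation arrives at a reaction energy in electronic energy between the minima at the two ends of the path at B3LYP-D3(BJ)/def2-SVP in the gas phase that comes to 3.3 kcal/mol. Next comes a reaction energy in electronic energy between the minima at the two ends of the path at M06-2X/def2-TZVP//B3LYP-D3(BJ)/def2-SVP in the gas phase that comes to 1.9 kcal/mol. Then comes a reaction energy in electronic energy between the minima at the two ends of the path at ωB97M-V/def2-TZVP//B3LYP-D3(BJ)/def2-SVP in the gas phase that comes to 1.5 kcal/mol.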